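`OC[CH:7](O)[N+:2]#[C-:8]`

At the saddle point the reacting atoms C7, N2 and C8 form a ring of three atoms, and all bonding changes of the step take place within it. The reactant `OC[CH:7](O)[N+:2]#[C-:8]` carries an isocyano group on C7: N2 is bonded to C7 and bears a formal positive charge, while the terminal carbon C8 bears a formal negative charge. The same carbon C7 holds a hydroxyl group and a hydroxymethyl group, and both appear unchanged in the product `OC[CH:7](O)[C:8]#[N:2]`. There C7 is attached to C8, and N2 has become the terminal atom of a cyano group without formal charges. The step consists of two events: C7-N2 breaks and C7-C8 forms. N2 and C8 are drawn triply bonded to each other on both sides. No other atom takes part, and the whole reaction is `OC[CH:7](O)[N+:2]#[C-:8]>>OC[CH:7](O)[C:8]#[N:2]`.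

Two questions are open once the structures have been read. How high is the saddle point above the isocyanide, and how does the nitrile compare with it in energy? A third concerns the method: what does each level give for the same quantities? A convention is needed at this point: barriers are counted from the minimum at the reactant end of the path; unless something else is named they are given in electronic energy, in the gas phase, at B3LYP-D3(BJ)/def2-SVP. The geometries of the saddle point and of the minima on both sides were optimised at B3LYP-D3(BJ)/def2-SVP, and every other level is a single point on these structures.

For the migration of C7 across the two-atom unit, the barrier in electronic energy above the minimum at the reactant end of the path in the gas phase, always with the saddle point and the minima on both sides as optimised at B3LYP-D3(BJ)/def2-SVP, comes to 36.1 kcal/mol at B3LYP-D3(BJ)/def2-SVP, 36.7 kcal/mol at M06-2X/def2-TZVP and 34.6 kcal/mol at ωB97M-V/def2-TZVP. Taking the other levels one by one, going from B3LYP-D3(BJ)/def2-SVP to M06-2X/def2-TZVP//B3LYP-D3(BJ)/def2-SVP, in electronic energy in the gas phase, moves the barrier, counted from the minimum at the reactant end of the path, by 0.5 kcal/mol, which counts as about the same. For the remaining level, going from B3LYP-D3(BJ)/def2-SVP to ωB97M-V/def2-TZVP//B3LYP-D3(BJ)/def2-SVP, in electronic energy in the gas phase, lowers the barrier, counted from the minimum at the reactant end of the path, by 1.5 kcal/mol.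

The energy of the nitrile relative to the isocyanide is treated likewise. The geometry's own level yields a -14.9 kcal/mol reaction energy in electronic energy between the minima at the two ends of the path at B3LYP-D3(BJ)/def2-SVP in the gas phase. The single points then give a -14.8 kcal/mol reaction energy in electronic energy between the minima at the two ends of the path at M06-2X/def2-TZVP//B3LYP-D3(BJ)/def2-SVP in the gas phase and a -15.1 kcal/mol reaction energy in electronic energy between the minima at the two ends of the path at ωB97M-V/def2-TZVP//B3LYP-D3(BJ)/def2-SVP in the gas phase.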